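Student: How do I reason through this step, from the drawing to its barrier?

Tutor: Where does the travelling hydrogen stand at the saddle point, between the carbon it leaves and the carbon it reaches? Start with the drawing and take your time over it: `c1ccc([C:1]#[N+:7][N-:8][C:6]2=[C:10]([CH3:9])CCC2)cc1>>c1ccc(/[CH:1]=[N:7]/[N:8]=[C:6]2/CCC[C:10]2=[CH2:9])cc1`. On the left, C1 carries the phenyl ring and a triple bond to N7, which has a formal positive charge. N7 is joined to N8, which has a formal negative charge. The nitrogen chain ends on a five-membered ring of carbon atoms. In that ring C6 is double-bonded to C10, and C10 bears the methyl group, C9. Now look across the arrow. The former H9 sits on C1 on the right, and the formal charges are gone. H9-C9 breaks and H9-C1 forms. C9-C10 rises to a double bond, C6-N8 rises to a double bond, and C10-C6 drops to a single bond. N7-C1 goes from a triple to a double bond.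

The step drawn here, read from left to right, is a [1,6] shift of hydrogen from a methyl group, cis to the dipole on the far carbon of the vinyl group, to the nitrile carbon of an N-vinyl nitrile imine, giving an azine. This shift is one of two rival steps of this nitrile imine, and this calculation does not show it to beat the other, ring closure to a 4H-pyrazole.

So what should you ask of the saddle point? Begin with distances. The optimised structure has H9-C1 at 1.38 Å and H9-C9 at 1.35 Å at the transition state. For comparison, the calculation has H9-C9 at 1.11 Å at the reactant end of the path and H9-C1 at 1.10 Å at the product end of the path.

How far has each bond travelled? One convention comes in here: the charges are IAO charges and the bond orders are of Wiberg's kind, in the IAO basis. The saddle point carries a bond order of 0.44 for H9-C1 at the transition state and a bond order of 0.49 for H9-C9. H9-C1 has covered 47% of the way to its product bond order, and H9-C9 has covered 49% of the way to its product bond order. H9-C9 and H9-C1 are about equally far along at the transition state.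

What of the bonds between the two carbons that exchange the hydrogen? At the saddle point you find a bond order of 1.28 for C9-C10 at the transition state and a bond order of 1.30 for C6-N8, and beside them a bond order of 1.46 for C10-C6 and a bond order of 1.89 for N7-C1.

And what charge does H9 carry on its way across? The calculation assigns 0.13 e on H9 at the reactant end of the path and 0.12 e on H9 at the transition state.

Where does all this place the saddle point on the path? This is a central transition state, and the path has a single stage.

Only now ask how high the climb is. The setting, unless another is named: electronic energy, B3LYP-D3(BJ)/def2-SVP, the gas phase, with a barrier measured from the reactant at its lowest located minimum. Across the functionals, the barrier in electronic energy above the reactant at its lowest located minimum in the gas phase, always with the saddle point and the minima on both sides as optimised at B3LYP-D3(BJ)/def2-SVP, comes to 25.4 kcal/mol at B3LYP-D3(BJ)/def2-SVP, 27.8 kcal/mol at M06-2X/6-31G(d), 29.6 kcal/mol at M06-2X/def2-TZVP and 24.9 kcal/mol at ωB97X-D/6-311+G(d,p).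

What happens once a solvent surrounds the molecule? The barrier, counted from the reactant at its lowest located minimum, moves by 0.2 kcal/mol on the way from the gas phase into the SMD (solvation model based on density) continuum model of acetonitrile, at B3LYP-D3(BJ)/def2-SVP, in electronic energy: the two values count as about the same.

Finally, where does the step end? The azine closes the step with a -21.0 kcal/mol reaction energy at B3LYP-D3(BJ)/def2-SVP in the gas phase, in electronic energy, between the reactant and the product, each at its lowest located minimum. With the geometries unchanged, a better level, ωB97M-V/def2-TZVP, gives this step a reaction energy of -28.2 kcal/mol.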